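What happens when the two molecules in `C/[C:7](CC#N)=[S+:9]\[O-:1].FC(F)(F)[C:4]#[C:3]C(F)(F)F>>C[C@@:7]1(CC#N)[S:9][O:1][C:3](C(F)(F)F)=[C:4]1C(F)(F)F` meet: how high is the barrier, and how far have the new bonds come at the transition state?

The forecaster pictured a three-atom unit running from C7 through S9 to O1, with C3 and C4 as the two-atom unit facing it. Let us fix the names before going on, so that you can follow each step.

The step drawn here, read from left to right, is a 1,3-dipolar cycloaddition of a sulfine (a thiocarbonyl oxide) to an alkyne. Here partner A is `C/[C:7](CC#N)=[S+:9]\[O-:1]`, which bears O1, C7 and S9, and partner B is `FC(F)(F)[C:4]#[C:3]C(F)(F)F`, which bears C3 and C4.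

Now look at the drawing. C7 carries a methyl group and a cyanomethyl group and is doubly bonded to S9. S9 carries a formal positive charge and O1 a formal negative one. C3 and C4 are joined by a triple bond, and each of them bears a trifluoromethyl group. Two bonds form, C7-C4 and O1-C3. C7-S9 drops to a single bond, C3-C4 drops to a double bond, and the product holds a ring of five atoms with S9 next to O1.

Next, follow the reasoning made from these structures alone. The forecaster reasoned that the two trifluoromethyl groups would make the alkyne a good acceptor. It expected C7 to be the end of partner A that reaches the alkyne first. The forecaster thought that C7-C4 would be the shorter forming bond at the transition state, and it reasoned that O1-C3 would trail because the oxygen end is more electronegative and less able to donate. The forecaster reasoned that the cyanomethyl group would slow the step, and it expected the trifluoromethyl groups to offset this. It also argued that the linear alkyne must bend its substituents away and that two molecules must become one. The forecaster concluded that this cost in free energy would come on top of an intrinsic electronic barrier. The forecaster judged that both new bonds would still be long and the alkyne only partly bent. It concluded that the transition state would be central.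

Now we can take the calculation one question at a time. For the energies, the level is ωB97M-V/def2-TZVP//B3LYP-D3(BJ)/def2-SVP in the gas phase and the energies are given in free energy (low modes after Grimme, 1 M), unless something else is named; a barrier is counted from the separated molecules.

Begin with what it takes to reshape each molecule. Partner A needs 13.6 kcal/mol of electronic energy to distort partner A into its transition-state shape at B3LYP-D3(BJ)/def2-SVP in the gas phase, and partner B needs 13.4 kcal/mol of electronic energy to distort partner B into its transition-state shape at B3LYP-D3(BJ)/def2-SVP in the gas phase. Next comes an electronic interaction energy of -20.3 kcal/mol between the two distorted partners at the transition state at B3LYP-D3(BJ)/def2-SVP in the gas phase. The electronic climb comes out as a barrier of 6.8 kcal/mol in electronic energy above the separated molecules at B3LYP-D3(BJ)/def2-SVP in the gas phase. Now turn to free energy, where with the saddle point and the minima on both sides kept as optimised at B3LYP-D3(BJ)/def2-SVP, the barrier in free energy (low modes after Grimme, 1 M) above the separated molecules in the gas phase comes to 20.0 kcal/mol at B3LYP-D3(BJ)/def2-SVP, 29.7 kcal/mol at B3LYP-D3(BJ)/def2-TZVP, 23.7 kcal/mol at M06-2X/6-311+G(d,p), 19.9 kcal/mol at PBE0-D3(BJ)/def2-SVP and 30.1 kcal/mol at ωB97M-V/def2-TZVP. The blind forecast of 28.0 kcal/mol for the barrier in free energy (low modes after Grimme, 1 M) above the separated molecules at ωB97M-V/def2-TZVP//B3LYP-D3(BJ)/def2-SVP in the gas phase was 2.1 kcal/mol too low.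

For the step as a whole there is a reaction energy in free energy (low modes after Grimme, 1 M) between the separate, relaxed molecules of the two sides at ωB97M-V/def2-TZVP//B3LYP-D3(BJ)/def2-SVP in the gas phase that comes to -38.8 kcal/mol. Along the path the bonds change in one stage, and the saddle point has a single imaginary frequency of 351i cm-1.

Now to the geometry of that saddle point. The optimised structure has C7-C4 measuring 2.40 Å at the transition state. The forecast of 2.20 Å for C7-C4 was 0.20 Å too short. The other forming bond appears as O1-C3 measuring 1.98 Å. The forecast of 2.35 Å for O1-C3 was 0.37 Å too long.

Your second question needs one more convention: charges are IAO charges and bond orders are Wiberg bond orders in the IAO basis, at B3LYP-D3(BJ)/def2-SVP. The new bonds appear as C7-C4 with a bond order of 0.26 at the transition state and O1-C3 with a bond order of 0.36. The bonds of the starting partners stand as C7-S9 with a bond order of 1.37, C4-C3 with a bond order of 2.40 and S9-O1 with a bond order of 1.14. Measured against the whole change, C7-C4 stands at 26% of its change in bond order, and O1-C3 stands at 31% of its change in bond order. On average the two forming bonds stand at 29% of their change in bond order. Alongside these stands a synchronicity of 0.91 at the transition state. On the look of the saddle point, the blind forecast that the transition state would be central does not hold: the saddle point is early.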